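Which bonds change in the step `O=[C:4]1[C@@H:6]2C[C@@H](c3ccsc3)[C@@H:8]([CH:5]=[CH:1]2)[O:9]1>>O=[C:4]=[O:9].c1cc([C@@H]2C[CH:6]=[CH:1][CH:5]=[CH:8]2)cs1`, and what does its computed barrier come to?

The reactant `O=[C:4]1[C@@H:6]2C[C@@H](c3ccsc3)[C@@H:8]([CH:5]=[CH:1]2)[O:9]1` is a bicycle with C6 and C8 as its two bridgeheads, each bearing one hydrogen, and three two-atom bridges between them. One bridge is a lactone: the carbonyl carbon C4 is bonded to C6, and the ring oxygen O9 is bonded to C8. Another bridge is the double bond between C1 and C5, with C1 on C6 and C5 on C8. The remaining bridge is a methylene carbon on C6 and, on C8, a methine carbon that bears a thiophene ring through a ring carbon with no bond to the sulfur. As drawn, from left to right, this step is a retro-Diels-Alder loss of carbon dioxide from the bicyclic adduct of a 2-pyrone and an alkene.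

C6-C4 breaks and C8-O9 breaks. C4 and O9 leave with the carbonyl oxygen as carbon dioxide, and O9-C4 rises to a double bond. In the six-membered ring left behind, C6-C1 rises to a double bond, C5-C8 rises to a double bond, and C1-C5 drops to a single bond. This ring is a cyclohexadiene whose two saturated carbons are the methylene carbon and the carbon bearing the thiophene ring.

The level is B3LYP-D3(BJ)/def2-SVP throughout, and the kind of energy is electronic; no structure was relaxed in a solvent model: each such model acts on the gas-phase geometries as they are; the zero of every barrier is the reactant at its lowest located minimum. This step's barrier stands at 31.6 kcal/mol in the gas phase and at 29.4 kcal/mol in a conductor-like polarizable continuum model of acetonitrile: a change of -2.2 kcal/mol. Taking the 400 counted steps of the class together, the median of the shifts is -1.8 kcal/mol, and -2.4 kcal/mol to -0.8 kcal/mol is the span of eight in ten; this step belongs to those counted and lies within that span. Should a further step of the class come up, take 1.8 kcal/mol off its barrier in the gas phase to estimate the one in the conductor-like model of acetonitrile, plus or minus 1.0 kcal/mol (so far does the span reach from its median); the margin tells how well the one medium's barrier can stand in for the other's, nothing on the continuum model's accuracy; with 1.0 kcal/mol of margin on 1.8 kcal/mol, eight cases of ten share the sign of the shift, while its size runs from -2.4 kcal/mol to -0.8 kcal/mol. Taking this step as the case, 31.6 kcal/mol less 1.8 kcal/mol is 29.8 kcal/mol, while the conductor-like model of acetonitrile gives 29.4 kcal/mol, and that leaves 0.4 kcal/mol, inside the margin; with nothing taken off the gap would be 2.2 kcal/mol. B3LYP-D3(BJ)/def2-SVP puts this step's gas-phase barrier too low: on the same geometries ωB97M-V/def2-TZVP gives 38.6 kcal/mol.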